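`CC(=O)N[c:7]1o[cH:4][cH:8][cH:5]1.C[N:2]=[O:9]`

The forecaster thought at once of a cycloaddition in which the furan ring supplies four carbons and the nitroso group supplies its nitrogen and oxygen. The forecaster reasoned that the acetamido group on C7 should push electron density into the ring and make it the nucleophilic side. It reasoned that the nitroso compound should be strongly electrophilic, with nitrogen expected to be its poorer end. The forecaster argued that a furan would pay a price for giving up its ring conjugation, but that the donor group and the reactive nitroso group should keep the barrier moderate even with the entropy cost of joining two molecules. The forecaster expected the two ends to react unequally, so that C7-N2 should be the tighter contact and C4-O9 should be the wider one. It reasoned that the saddle point should lie midway along the path, since the nitroso double bond was thought to be weak and ring formation was expected to release energy.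

Now the structures as drawn, for my own bookkeeping. Partner A is `CC(=O)N[c:7]1[cH:5][cH:8][cH:4]o1`, which bears C4, C5, C7 and C8, and partner B is `C[N:2]=[O:9]`, which bears N2 and O9. The labelled reaction is `CC(=O)N[c:7]1o[cH:4][cH:8][cH:5]1.C[N:2]=[O:9]>>CC(=O)N[C@@:7]12O[C@@H:4]([CH:8]=[CH:5]1)[O:9][N:2]2C`. C7 carries the acetamido nitrogen and is bonded to the ring oxygen, and C4 sits on the other side of that oxygen. C7-N2 forms and C4-O9 forms. C5-C8 rises to a double bond, while C7-C5 drops to a single bond and so does C8-C4. N2-O9 drops to a single bond. The reacting atoms make a ring of six at the transition state, and the geometry located is the exo one. On the course of the path, the path runs in one stage, and the saddle point has a single imaginary frequency of 491i cm-1.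

Geometry next. At the nitrogen end the optimised structure has C7-N2 at 1.84 Å at the transition state, against C7-N2 at 1.51 Å at the product end of the path. The blind forecast of 2.00 Å for C7-N2 at the transition state came out 0.16 Å too long. At the oxygen end the calculation finds C4-O9 at 1.97 Å, against C4-O9 at 1.44 Å at the product end of the path. For this second contact, the blind forecast of 2.30 Å for C4-O9 at the transition state came out 0.33 Å too long.

How far have the bonds come? A note on definitions: charges are IAO charges and bond orders are Wiberg bond orders in the IAO basis, at B3LYP-D3(BJ)/def2-SVP. For the new bonds, C7-N2 stands at 61% of its change in bond order at the transition state, and C4-O9 stands at 48% of its change in bond order. Within the ring of reacting atoms I also keep a bond order of 1.68 for C5-C8 and a bond order of 1.30 for N2-O9. Averaged, the two forming bonds have made 54% of their change in bond order on average, and the computed structure shows a synchronicity of 0.88 at the transition state. As to where the saddle point lies, the blind forecast that the transition state would be central holds: the transition state is central.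

Charge flow between the two molecules: partner A has given up 0.33 e of charge at the transition state. The orbital side goes with that direction, because the gap from the HOMO of partner B to the LUMO of partner A at B3LYP-D3(BJ)/def2-SVP, 5.9 eV, is larger than the gap from the HOMO of partner A to the LUMO of partner B at B3LYP-D3(BJ)/def2-SVP, 4.2 eV.

Energies come now, and the convention needs noting once: what follows is free energy (harmonic, 1 M) at ωB97X-D/def2-TZVP on geometries from B3LYP-D3(BJ)/def2-SVP in the gas phase wherever nothing else is named, with each barrier counted from the separated molecules. Splitting the electronic climb into parts, the electronic distortion energy of partner B at B3LYP-D3(BJ)/def2-SVP in the gas phase, 9.1 kcal/mol, is smaller than that of partner A, 35.4 kcal/mol. Set against these two costs is an electronic interaction energy of -26.6 kcal/mol between the two distorted partners at the transition state at B3LYP-D3(BJ)/def2-SVP in the gas phase. What results is a barrier of 17.8 kcal/mol in electronic energy above the separated molecules at B3LYP-D3(BJ)/def2-SVP in the gas phase. For the whole step, the two sides are linked by a reaction energy in free energy (harmonic, 1 M) between the separate, relaxed molecules of the two sides at ωB97X-D/def2-TZVP//B3LYP-D3(BJ)/def2-SVP in the gas phase that comes to 11.5 kcal/mol. The number I need to remember for this step is a barrier of 38.8 kcal/mol in free energy (harmonic, 1 M) above the separated molecules at ωB97X-D/def2-TZVP//B3LYP-D3(BJ)/def2-SVP in the gas phase. The blind forecast of 22.0 kcal/mol for the barrier in free energy (harmonic, 1 M) above the separated molecules at ωB97X-D/def2-TZVP//B3LYP-D3(BJ)/def2-SVP in the gas phase came out 16.8 kcal/mol too low.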